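`N#CC[C@@:2]1([Br:1])[N:6]=[N:9]1>>N#CC[C:2][Br:1].[N:6]#[N:9]`

`CC(C)(C)C[C@:2]1([Br:1])[N:6]=[N:9]1>>CC(C)(C)C[C:2][Br:1].[N:6]#[N:9]`

The two reactions drawn here belong to one class: read from left to right, each is a loss of dinitrogen from a diazirine to a carbene.

The two structures differ at a single place: the cyano member carries a cyano group where the tert-butyl member carries a tert-butyl group. In both members the atom next to the ring carbon C2 is a methylene carbon, and the changed group is attached to that methylene carbon, so the group sits not on a reacting atom but on its neighbour. Each reactant contains a three-membered diazirine ring of C2, N6 and N9, with a double bond between the two nitrogen atoms, and C2 also bears the bromine atom Br1. In each reaction the bonds C2-N6 and C2-N9 break, and no new bond forms. N6 and N9 leave as dinitrogen, drawn with a triple bond. The other product is a carbene, in which C2 bears Br1 and the methylene carbon with its group.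

Every barrier below is computed at B3LYP-D3(BJ)/def2-SVP in the gas phase; both members' barriers are counted from the reactant at its lowest located minimum; which barrier is the lower is said only for gaps over 1.0 kcal/mol; the geometries come from B3LYP-D3(BJ)/def2-SVP for both kinds of energy, the harmonic frequencies from the same level; for the free energies every molecule counts as an ideal gas at 1 atm and 298.15 K. In electronic energy, the cyano member has a barrier of 33.7 kcal/mol and the tert-butyl member one of 34.8 kcal/mol: the two lie 1.1 kcal/mol apart, and the cyano member has the lower barrier. The cyano member's barrier stands at 31.3 kcal/mol and the tert-butyl member's at 32.0 kcal/mol in free energy: the two lie 0.7 kcal/mol apart, too close to call. From electronic energy to free energy the cyano member's barrier moves by -2.4 kcal/mol and the tert-butyl member's by -2.8 kcal/mol; with its sign, as the tert-butyl member's barrier less the cyano member's, the gap reads +1.1 kcal/mol and then +0.7 kcal/mol: a move of 0.4 kcal/mol. Across 102 counted pairs of 78 reactions in this class, by size, the median move is 2.3 kcal/mol for a barrier and 0.5 kcal/mol for a gap, and eight gaps of ten move by 1.2 kcal/mol or less; among the 60 pairs with a called gap in electronic energy the order is the same in free energy for 50, the other way round for none and too close to call for 10; this pair is among those counted. As for a further pair of this class, the estimate of the gap in free energy is the gap in electronic energy, to within 1.2 kcal/mol in eight cases of ten; a single barrier is another matter: its median move, 2.3 kcal/mol, is at least twice the gap's, 0.5 kcal/mol; what is counted is what the change of the kind of energy does to a pair's gap, not the error of the harmonic treatment. With 0.4 kcal/mol, the move of this pair's gap lies within the allowance of 1.2 kcal/mol; the pair's order, called in electronic energy, comes too close to call in free energy.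

How often such an estimate holds was counted on some computed cases of the class; for further cases it may hold less often.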